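What do all four paths have in common, ahead of any number? They start from the same two molecules, `CC(=O)/[CH:2]=[N+:6](\C)[CH2-:4]` and `CO[C:3](C)=[CH2:9]`. The dipole has N6 as its middle atom, with C2 and C4 at its ends. C2 carries the acetyl group, and C4 is a methylene end. On the alkene, C3 carries the methoxy group and the methyl group, and C9 is the methylene end. Each path joins the two ends of the dipole to the two alkene carbons. Each product holds a five-membered ring.

Where, then, is the fork? One way is drawn in `CC(=O)/[CH:2]=[N+:6](\C)[CH2-:4].CO[C:3](C)=[CH2:9]>>CO[C@:3]1(C)[C@@H:2](C(C)=O)[N:6](C)[CH2:4][CH2:9]1`: C2-C3 forms and C4-C9 forms, and the two substituted carbons end up bonded. The other way pairs the atoms crosswise, as in `CC(=O)/[CH:2]=[N+:6](\C)[CH2-:4].CO[C:3](C)=[CH2:9]>>CO[C@:3]1(C)[CH2:4][N:6](C)[C@@H:2](C(C)=O)[CH2:9]1`: C2-C9 forms and C4-C3 forms, and the substituted carbons stay apart. Each way also comes in two shapes, named by the methyl group on the alkene: endo has it pointing to the side of the dipole's middle atom, exo away from it. That makes four names and four products: endo substituted carbons bonded, `CO[C@@]1(C)CCN(C)[C@@H]1C(C)=O`; exo substituted carbons bonded, `CO[C@]1(C)CCN(C)[C@@H]1C(C)=O`; endo substituted carbons apart, `CO[C@@]1(C)C[C@H](C(C)=O)N(C)C1`; exo substituted carbons apart, `CO[C@@]1(C)C[C@@H](C(C)=O)N(C)C1`.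

The drawings name the bonds, but they give no distances and no heights. How far has each new bond come at its transition state? How high is each barrier? Can the four be told apart at all?

A measure of progress has to be fixed for the first question, and it rests on bond orders: the bond orders are of Wiberg's kind, in the IAO basis, at B3LYP-D3(BJ)/def2-SVP. Take the pairing drawn in the first scheme. In the optimised structure, C4-C9 at the transition state of the endo substituted carbons bonded path, 2.20 Å, is shorter than C2-C3, 2.56 Å. C2-C3 has made 23% of its change in bond order at the transition state of the endo substituted carbons bonded path, and C4-C9 has made 39% of its change in bond order.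

The same pair of bonds forms in the exo shape, and it needs its own check. C2-C3 at the transition state of the exo substituted carbons bonded path, 2.69 Å, is longer than C4-C9, 2.14 Å. C2-C3 has made 21% of its change in bond order at the transition state of the exo substituted carbons bonded path, and C4-C9 has made 42% of its change in bond order.

Now the crosswise pairing. Here the calculation has C4-C3 at the transition state of the endo substituted carbons apart path, 2.19 Å, is shorter than C2-C9, 2.38 Å. C2-C9 has made 31% of its change in bond order at the transition state of the endo substituted carbons apart path, and C4-C3 has made 39% of its change in bond order.

One structure remains. C4-C3 at the transition state of the exo substituted carbons apart path, 2.15 Å, is shorter than C2-C9, 2.42 Å. C2-C9 has made 29% of its change in bond order at the transition state of the exo substituted carbons apart path, and C4-C3 has made 41% of its change in bond order.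

How high does each barrier stand? The terms have to be plain ahead of any energy: the level is ωB97M-V/def2-TZVP//B3LYP-D3(BJ)/def2-SVP in the gas phase, the energies are given in electronic energy and a barrier is counted from the separated molecules, unless something else is named. In the calculation, in rising order of the barrier in electronic energy above the separated molecules at ωB97M-V/def2-TZVP//B3LYP-D3(BJ)/def2-SVP in the gas phase: the endo substituted carbons bonded path, 9.6 kcal/mol, and the exo substituted carbons bonded path, 10.6 kcal/mol, about the same; the endo substituted carbons apart path, 12.0 kcal/mol, and the exo substituted carbons apart path, 12.3 kcal/mol, about the same.

Can the two bonded paths be parted? The barrier in electronic energy above the separated molecules at ωB97M-V/def2-TZVP//B3LYP-D3(BJ)/def2-SVP in the gas phase of the exo substituted carbons bonded path and that of the endo substituted carbons bonded path lie 0.9 kcal/mol apart, which counts as about the same. A sceptic asks what can be said of this pair: the endo substituted carbons bonded path and the exo substituted carbons bonded path lie too close to name a winner.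

What of the two apart paths, set against the endo substituted carbons bonded path? The barrier in electronic energy above the separated molecules at ωB97M-V/def2-TZVP//B3LYP-D3(BJ)/def2-SVP in the gas phase of the endo substituted carbons apart path lies 2.4 kcal/mol above that of the endo substituted carbons bonded path. For the remaining path, the barrier in electronic energy above the separated molecules at ωB97M-V/def2-TZVP//B3LYP-D3(BJ)/def2-SVP in the gas phase of the exo substituted carbons apart path lies 2.7 kcal/mol above that of the endo substituted carbons bonded path.

What can be said of the transition states themselves? Where do they stand along their paths? The transition state is early in all four paths. And how do the two new bonds of the exo substituted carbons bonded path compare? At the transition state of the exo substituted carbons bonded path, C2-C3 is less advanced than C4-C9.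

The products are still to be asked about. What does the calculation give for the four reaction energies? In rising order of the reaction energy in electronic energy between the separate, relaxed molecules of the two sides at ωB97M-V/def2-TZVP//B3LYP-D3(BJ)/def2-SVP in the gas phase: the exo substituted carbons apart path, -55.6 kcal/mol; the exo substituted carbons bonded path, -54.2 kcal/mol, and the endo substituted carbons bonded path, -54.1 kcal/mol, and the endo substituted carbons apart path, -53.9 kcal/mol, about the same.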